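`C=C/[CH:9]=[N+:5](/C)[CH2-:3].C[Se][CH:8]=[CH2:1]>>C=C[C@@H:9]1[N:5](C)[CH2:3][C@@H:8]([Se]C)[CH2:1]1`

`C/[N+:5]([CH2-:3])=[CH:9]/[C:7](C)=O.C[Se][CH:8]=[CH2:1]>>C[Se][C@@H:8]1[CH2:3][N:5](C)[C@@H:9]([C:7](C)=O)[CH2:1]1`

The pair shown is made of two reactions of a single class: from left to right as drawn, a 1,3-dipolar cycloaddition of an azomethine ylide to an alkene each time.

The single change between the two structures is the group on C9: the vinyl member carries a vinyl group there, and the acetyl member carries an acetyl group, joined to C9 through its carbonyl carbon C7. The left-hand side of each member holds two molecules. One is the azomethine ylide, with a double bond between C9 and N5, a methyl group on N5, and C3 as a methylene end with a formal negative charge beside the formally positive N5. The other, common to both members, is an alkene with its double bond between C1 and C8 and a methylseleno group on C8. The right-hand side of each member is one molecule, built on a saturated five-membered ring of C9, N5, C3, C8 and C1. Two bonds are new on that side: C9-C1 forms and C3-C8 forms. C1-C8 and C9-N5 each drop to a single bond, and the formal charges on N5 and C3 are gone. On the left-hand side the changed group stands on C9, an atom of the double bond to N5. On the right-hand side it stands on that same atom, now a ring carbon bound to N5 and C1.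

Reaction energies are ranked with their signs, the more negative being the lower, and not ranked at 1.0 kcal/mol or less apart; the reaction energies compared are electronic ones, for the gas phase; for both members the reaction energy is taken between the separate, relaxed molecules of the two sides, right-hand side less left-hand side; structures are not part of the comparison: reactants and products are those optimised at B3LYP-D3(BJ)/def2-SVP for both levels.

For the reaction energy at B3LYP-D3(BJ)/def2-SVP the calculation returns -59.7 kcal/mol for the vinyl member and -49.8 kcal/mol for the acetyl member; the two differ by 9.9 kcal/mol, with the vinyl member the lower.

Taken at ωB97M-V/def2-TZVP, the reaction energy is -68.2 kcal/mol in the vinyl member's case and -56.3 kcal/mol in the acetyl member's: a difference of 11.9 kcal/mol, and the vinyl member lies lower.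

Run the acetyl member's reaction forwards and the vinyl member's backwards, on paper: the energy of that exchange is the acetyl member's reaction energy less the vinyl member's.

The vinyl member's reaction energy shifts by -8.5 kcal/mol between B3LYP-D3(BJ)/def2-SVP and ωB97M-V/def2-TZVP; the acetyl member's shifts by -6.5 kcal/mol; the difference between the two changes by 2.0 kcal/mol, from +9.9 kcal/mol to +11.9 kcal/mol.

In this class, where 381 pairs of 354 reactions are counted, this change of level shifts a reaction energy by 6.8 kcal/mol and the difference within a pair by 0.6 kcal/mol, median sizes; in eight pairs out of ten the difference changes by at most 1.3 kcal/mol; a lower member can be named at B3LYP-D3(BJ)/def2-SVP in 298 pairs: at ωB97M-V/def2-TZVP the same member is lower in 265, the other in 1, and the call is too close in 32; that count includes this pair.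

On a further pair from this class, carry the difference at B3LYP-D3(BJ)/def2-SVP over unchanged; eight times out of ten the difference at ωB97M-V/def2-TZVP lies within 1.3 kcal/mol of that; of the 298 ranked pairs the ranking survives in 265; single reaction energies are shifted at least twice as much, 6.8 kcal/mol against 0.6 kcal/mol in the median; the accuracy of either level is not what these counts test.

The rule, applied to this pair, misses by 2.0 kcal/mol, outside the 1.3 kcal/mol allowed; at B3LYP-D3(BJ)/def2-SVP as at ωB97M-V/def2-TZVP, the lower reaction energy belongs to the vinyl member.

How often such an estimate holds was counted on some computed cases of the class; for further cases it may hold less often.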